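Two groups frame this case. In `[CH:5]#[N+:3][CH2-:4]` a hydrogen sits on C5, N3 stands in the middle, and C4 is a methylene end. In the partner `O=C1[CH:9]=[CH:2]CO1` the double bond joins C2 and C9. C9 is attached to the carbon of the ring carbonyl group, while C2 is attached to the ring methylene next to the ring oxygen. The full transformation is `[CH:5]#[N+:3][CH2-:4].O=C1OC[CH:2]=[CH:9]1>>O=C1OC[C@H:2]2[CH2:4][N:3]=[CH:5][C@@H:9]12`. Two bonds form, C5-C9 and C4-C2, and C9-C2 drops to a single bond. In the product N3 is doubly bonded to C5, and C4 is a methylene group between N3 and C2. The second member, `[CH2-:4][N+:3]#[C:5]c1ccccc1`, carries a phenyl group on C5 and meets the same partner, giving `O=C1OC[C@H:2]2[CH2:4][N:3]=[C:5](c3ccccc3)[C@@H:9]12`. The one change therefore stands directly on an atom of a new bond, C5-C9, and two atoms away from C4, the atom of the other new bond.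

What should a phenyl group do at that position? The forecaster reasoned that the ring would conjugate with the ylide and stabilise the reactant dipole. It mistakenly reasoned that C5, which in fact becomes a trigonal imine carbon, would have to bend toward tetrahedral geometry on its way to C9, and inferred that part of this stabilisation would be lost at the transition state. The forecaster expected the ring to twist out of conjugation or to push against the lactone at that point. The ring might also raise the highest filled orbital of the dipole and improve its match with the alkene, but the forecaster judged that gain to be small. The forecaster concluded that the hydrogen member would have the lower barrier and that a definite gap would separate the two.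

Unless the sentence names something else, read every energy as electronic energy at ωB97M-V/def2-TZVP on geometries from B3LYP-D3(BJ)/def2-SVP in the gas phase and every barrier as measured from the separated molecules. As to the ordering of the two barriers, the blind forecast that the hydrogen member would have the lower barrier does not hold: the barrier in electronic energy above the separated molecules at ωB97M-V/def2-TZVP//B3LYP-D3(BJ)/def2-SVP in the gas phase for the hydrogen member, 4.9 kcal/mol, is higher than that for the phenyl member, 0.5 kcal/mol. The size of the gap is a separate matter: the blind forecast of 3.0 kcal/mol for the gap by which the hydrogen member would lie below the other, both barriers taken in electronic energy above the separated molecules at ωB97M-V/def2-TZVP//B3LYP-D3(BJ)/def2-SVP in the gas phase, came out 7.4 kcal/mol too large. Stated as a difference between the members, the barrier in electronic energy above the separated molecules at ωB97M-V/def2-TZVP//B3LYP-D3(BJ)/def2-SVP in the gas phase of the phenyl member lies 4.4 kcal/mol below that of the hydrogen member.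

What do the two transition states look like? By bond order is meant the Wiberg bond order in the IAO basis, by charge the IAO charge, at B3LYP-D3(BJ)/def2-SVP. In this pair, the transition state is early in both members. The phenyl group stands on C5. The bonds to ask about are C5-C9, then C4-C2. The two members are about the same in the share of its change in bond order that C5-C9 has made, the share of its change in bond order that C4-C2 has made, the charge on C9 and the charge on C2, all at the transition state. For the parent alone, C4-C2 and C5-C9 are about equally far along at the transition state of the hydrogen member.

What, then, differs on the atoms of the former dipole? On the substituted carbon itself, the charge on C5 at the transition state of the phenyl member, 0.07 e, is more positive than that at the transition state of the hydrogen member, -0.07 e. At the methylene end the two structures have C4 with a charge of -0.25 e at the transition state of the hydrogen member and C4 with a charge of -0.27 e at the transition state of the phenyl member.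

Where does the step end? For the two cycloadducts, the reaction energy in electronic energy between the separate, relaxed molecules of the two sides at ωB97M-V/def2-TZVP//B3LYP-D3(BJ)/def2-SVP in the gas phase for the phenyl member, -75.3 kcal/mol, is lower than that for the hydrogen member, -73.3 kcal/mol. Finally, the barrier in electronic energy above the separated molecules at B3LYP-D3(BJ)/def2-SVP in the gas phase for the phenyl member, -4.3 kcal/mol, is lower than that for the hydrogen member, 2.0 kcal/mol.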